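How high is the barrier for this hydrogen shift, given that one saddle point can be quoted with several numbers?

Let us start with the drawing and work toward the numbers from there. Here is the step: `C[Si](C)(C)/[CH:9]=[CH:4]/[CH:10]=[CH:3]\[CH:8]=[CH:5]/[CH3:7]>>C[Si](C)(C)[CH2:9]/[CH:4]=[CH:10]\[CH:3]=[CH:8]/[CH:5]=[CH2:7]`. The trimethylsilyl group sits on C9, a vinylic carbon next to C4. At the other end of the chain, C7 is a methyl carbon next to C5, and it carries H7. Between the two ends run C4, C10, C3, C8 and C5.

Now read across the arrow. H7-C7 breaks and H7-C9 forms. C4-C9, C3-C10 and C5-C8 each drop to a single bond, while C10-C4, C8-C3 and C7-C5 each rise to a double bond.

As drawn, from left to right, this step is a [1,7]-sigmatropic hydrogen shift.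

From the structures one would expect the two cis inner double bonds to bring C7 and C9 close enough for H7 to cross the chain. The forecaster reasoned that the longer chain should make the needed geometry easy to reach. It reasoned that the silyl group should make C9 a somewhat better acceptor of the hydrogen. The forecaster expected a barrier a little below that of the bare hydrocarbon.

The forecaster judged that a terminal alkene should be less stabilised than the internal double bond it replaces. It reasoned that the lost conjugation with silicon would be only partly repaid by what it mistook for a stronger bond of silicon to a saturated carbon, a bond that is in fact weaker than the vinylic one it replaces. The forecaster expected the whole step to be uphill.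

Now for the numbers, and what counts as the barrier has to be fixed with them. The level is ωB97M-V/def2-TZVP//B3LYP-D3(BJ)/def2-SVP in the gas phase, the energies are given in electronic energy and a barrier is counted from the reactant at its lowest located minimum, unless something else is named. The calculation gives a 28.3 kcal/mol barrier at ωB97M-V/def2-TZVP//B3LYP-D3(BJ)/def2-SVP in the gas phase, in electronic energy, above the reactant at its lowest located minimum. The blind forecast of 23.0 kcal/mol for the barrier in electronic energy above the reactant at its lowest located minimum at ωB97M-V/def2-TZVP//B3LYP-D3(BJ)/def2-SVP in the gas phase was 5.3 kcal/mol too low.

Next, keep the geometries and change only the method behind the energy. On the geometries optimised at B3LYP-D3(BJ)/def2-SVP, the saddle point's and those of the minima on both sides, the barrier in electronic energy above the reactant at its lowest located minimum in the gas phase comes to 22.7 kcal/mol at B3LYP-D3(BJ)/def2-SVP, 28.7 kcal/mol at B3LYP/6-31G(d), 26.1 kcal/mol at M06-2X/6-311+G(d,p) and 28.3 kcal/mol at ωB97M-V/def2-TZVP. Take the shifts one at a time. In electronic energy in the gas phase, the change from B3LYP-D3(BJ)/def2-SVP to B3LYP/6-31G(d)//B3LYP-D3(BJ)/def2-SVP raises the barrier, counted from the reactant at its lowest located minimum, by 6.0 kcal/mol. Likewise, In electronic energy in the gas phase, the change from B3LYP-D3(BJ)/def2-SVP to M06-2X/6-311+G(d,p)//B3LYP-D3(BJ)/def2-SVP raises the barrier, counted from the reactant at its lowest located minimum, by 3.4 kcal/mol.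

Then surround the molecule with a continuum. Acetonitrile comes in two models. The barrier, counted from the reactant at its lowest located minimum, moves by 0.6 kcal/mol on the way from the gas phase into a conductor-like polarizable continuum model of acetonitrile, at B3LYP-D3(BJ)/def2-SVP, in electronic energy: the two values count as about the same. The barrier, counted from the reactant at its lowest located minimum, moves by 0.5 kcal/mol on the way from the gas phase into the SMD (solvation model based on density) continuum model of acetonitrile, at B3LYP-D3(BJ)/def2-SVP, in electronic energy: the two values count as about the same. Toluene also comes in two. The barrier, counted from the reactant at its lowest located minimum, moves by 0.3 kcal/mol on the way from the gas phase into a conductor-like polarizable continuum model of toluene, at B3LYP-D3(BJ)/def2-SVP, in electronic energy: the two values count as about the same. The barrier, counted from the reactant at its lowest located minimum, moves by 0.2 kcal/mol on the way from the gas phase into the SMD (solvation model based on density) continuum model of toluene, at B3LYP-D3(BJ)/def2-SVP, in electronic energy: the two values count as about the same.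

Where does the step lead? The step has a 0.1 kcal/mol reaction energy at ωB97M-V/def2-TZVP//B3LYP-D3(BJ)/def2-SVP in the gas phase, in electronic energy, between the reactant and the product, each at its lowest located minimum. The blind forecast of 3.0 kcal/mol for the reaction energy in electronic energy between the reactant and the product, each at its lowest located minimum at ωB97M-V/def2-TZVP//B3LYP-D3(BJ)/def2-SVP in the gas phase was 2.9 kcal/mol too high. The path has a 1.7 kcal/mol reaction energy at ωB97M-V/def2-TZVP//B3LYP-D3(BJ)/def2-SVP in the gas phase, in electronic energy, between the minima at the two ends of the path. The path also shows a 2.0 kcal/mol reaction energy at B3LYP-D3(BJ)/def2-SVP in the gas phase, in electronic energy, between the minima at the two ends of the path.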